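Start with what hangs on the chain in `C[C:7](/[CH:9]=[C:5](/Oc1ccccc1)[CH:1]=[CH2:8])=[C:3]=O>>C[C:7]1=[CH:9][C:5](Oc2ccccc2)=[CH:1][CH2:8][C:3]1=O`: C7 carries a methyl group, C5 carries a phenoxy group through its oxygen, and C8 is a terminal methylene with two hydrogens. The step drawn here, read from left to right, is a six-electron ring closure of a dienylketene to a cyclohexa-2,4-dienone. On the left stands the open-chain molecule `[CH2:8]=[CH:1]/[C:5](=[CH:9]\[C:7](C)=[C:3]=O)Oc1ccccc1`. Its ketene end is C3, which has one double bond to oxygen and another to C7. C7 has a single bond to C9, C9 has a double bond to C5, C5 has a single bond to C1, and C1 has a double bond to C8. On the right stands `C[C:7]1=[CH:9][C:5](Oc2ccccc2)=[CH:1][CH2:8][C:3]1=O`, a six-membered carbon ring that holds a ketone. The new bond is C3-C8, and it closes the ring. C3-C7 drops to a single bond. C1-C8 drops to a single bond. C9-C5 drops to a single bond. C7-C9 rises to a double bond. C5-C1 rises to a double bond. The two atoms of the new bond differ in what they carry: C3 bears oxygen and no hydrogen, while C8 bears two hydrogens. In the product, C3 is the ketone carbon, with the methyl-bearing C7 on one side and C8 on the other. C8 is now a ring methylene, bonded to C1 and C3. The phenoxy-bearing C5 stands across the ring from C3. A reaction energy is the difference between the minima at the two ends of the path; the energies are electronic, in the gas phase; the geometries come from B3LYP-D3(BJ)/def2-SVP and stay the same at both levels. At M06-2X/def2-TZVP this step's reaction energy is -32.6 kcal/mol; at ωB97M-V/def2-TZVP it is -34.5 kcal/mol; the shift is -1.9 kcal/mol. For this class (67 counted steps), shifts run from -2.4 kcal/mol to -1.8 kcal/mol in eight cases of ten, with a median of -2.0 kcal/mol; this step is among those counted and lies inside that span. For a further step of this class, its reaction energy at M06-2X/def2-TZVP less 2.0 kcal/mol stands for the one at ωB97M-V/def2-TZVP, give or take 0.4 kcal/mol, as far as that span reaches from the median; such a margin covers the move from one level to the other and says nothing of the error left at the second. Applied to this step, the rule turns -32.6 kcal/mol into -34.6 kcal/mol (less 2.0 kcal/mol); the value computed at ωB97M-V/def2-TZVP is -34.5 kcal/mol, a gap of 0.1 kcal/mol, inside the margin.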